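Each molecule in this discussion pairs a fused ring system with a benzene ring that bears fluorine, and one single bond joins the two. The neural network potential OrbMol v2 produced both geometries and energies. The benzene ring sits on a carbon of a six-membered ring in the first molecule, on a ring nitrogen in the second and on a carbon of a five-membered ring in the third. The step, each time, is a turn around the bond between two aromatic rings, through the plane.

The first is `[c:2]1(-[c:4]2[cH:3]cc(c[c:1]2F)F)[c:7]2n(c([N+]([O-])=O)c([n:8]2)CS(=O)(c2ccccc2)=O)cc(Cl)[cH:6]1`, case A. Its fused system joins a five-membered ring holding two nitrogens to a six-membered ring, and the two rings share one of those nitrogens. The five-membered ring carries a nitro group and a methylene that leads through a sulfonyl group to a phenyl ring, the six-membered ring carries a chlorine, and C2-C4 ties that six-membered ring to the benzene ring. Of the four atoms beside the axis of case A, C1 bears a fluorine, C3 bears a hydrogen, C7 belongs to a fused ring and C6 bears a hydrogen. In the flat form of case A C7 lines up with C3, and C6 with C1.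

The second is `[c:15]12c(cc(F)c(N3CCNCC3)c1[F:9])c(=O)c([cH:10][n:13]2-[c:12]1[cH:16]cc(c[c:14]1F)F)C(=O)O`, case B. Two six-membered rings are fused here. The ring containing N13 holds a ketone and a carboxylic acid, the other holds two fluorines and a piperazine ring, and N13-C12 ties the ring nitrogen to the benzene ring. One of those fluorines, F9, lies on the carbon bonded to C15. Next to the axis of case B, C10 bears a hydrogen, C15 belongs to a fused ring, C16 bears a hydrogen and C14 bears a fluorine. Going through the plane brings C15 of case B past C16 and C10 past C14.

The third is `n1(cc(c(c(-c2ccc(cc2)F)c1)=O)C(=O)Nc1c[c:18]([c:22]([cH:24]c1F)-[c:23]1[cH:17]n(c2[c:19]1c(N)ncn2)C)[F:20])CC1CCOCC1`, case C. A five-membered ring with a methylated nitrogen is fused to a six-membered ring with two nitrogens and an amino group, and C22-C23 ties the five-membered ring to the benzene ring. That benzene ring also carries an amide nitrogen, and the amide leads to a six-membered ring bearing a ketone, a fluorophenyl group and a tetrahydropyranylmethyl group. Of the four atoms beside the axis of case C, C19 belongs to a fused ring, C17 bears a hydrogen, C18 bears a fluorine and C24 bears a hydrogen. Going through the plane brings C18 of case C past C17 and C24 past C19.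

The molecules differ in more than the groups next to the axis. How do the barriers rank across these turns? Energies are gas-phase electronic energy, counted from the starting form. The first profile gives a climb of 3.6 kcal/mol to the saddle point for case A. A single starting conformer stands behind each barrier. The twist of one ring against the other of case A is about 45° at the start, 2° at the saddle and about 40° at the end. Where C7 of case A passes C3, N8···H3 closes to 2.06 Å at the saddle point. Of that pair, N8 belongs to the five-membered ring and H3 sits on the benzene ring. End minus start of case A is 0.0 kcal/mol, too little to call one the lower. The potential aims to copy ωB97M-V with def2-TZVPD.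

Turning the benzene ring on its nitrogen takes a barrier of 16.5 kcal/mol for case B. The twist about N13-C12 of case B moves from about 70° through 19° at the saddle to about 75°. On the edge where C15 of case B faces C16, the closest contact at the transition state is F9···H16 at 2.03 Å. Of that pair, F9 sits on the fused system and H16 on the benzene ring. The end of case B lies at 0.4 kcal/mol against the start, which counts as level. A single transition state was computed in each molecule, and more may exist.

The pass of the benzene ring across the five-membered ring requires a barrier of 8.9 kcal/mol for case C. The angle between the two ring planes of case C moves from about 45° through 20° at the saddle point to about 45°. Where C18 of case C passes C17, the nearest approach is F20···H17 at 2.15 Å. Here F20 sits on the benzene ring and H17 on the five-membered ring. End minus start of case C is 0.1 kcal/mol, too little to call one the lower. From the lowest barrier to the highest the order is case A, case C, case B.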